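Take this step, class, and cover up everything except the drawing, the way our forecaster had to: `C=C/[CH:4]=[N+:1](/C)[CH2-:9].COC(=O)C[C:5]#[CH:6]>>C=C[C@@H:4]1[N:1](C)[CH2:9][CH:6]=[C:5]1CC(=O)OC`. On seeing these structures the forecaster reasoned that the chain C4, N1, C9 would sit high in energy and be very reactive, because only the vinyl group on C4 could spread the negative charge. It reasoned that neither end of that chain would carry a strongly withdrawing group.

The step drawn here, read from left to right, is a 1,3-dipolar cycloaddition of an azomethine ylide to an alkyne. Partner A is `C=C/[CH:4]=[N+:1](\[CH2-:9])C`, which bears N1, C4 and C9, and partner B is `[CH:6]#[C:5]CC(=O)OC`, which bears C5 and C6.

Now read the drawing with me. Partner A has a vinyl group on C4, a methyl group on N1 and a bare methylene end at C9. Partner B is a terminal alkyne: C6 carries a hydrogen, and C5 carries the methylene that leads to the ester group. You can see that two bonds form, C4-C5 and C9-C6. C4-N1, drawn double, drops to a single bond, and C5-C6, drawn triple, ends as a double bond. The product holds a five-membered ring.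

What would the forecaster make of the alkyne? It reasoned that the methylene would insulate the ester group from the triple bond, so that partner B would behave as an unactivated alkyne. It also thought that alkynes would be somewhat poorer partners than alkenes, because the forming ring would have to bend the linear carbons. The forecaster judged that the reactive ylide and the plain alkyne would balance at one figure for the barrier.

How would the two new bonds compare? The forecaster reasoned that bare C9 would be the more nucleophilic end of the ylide. It thought that the terminal carbon C6 would offer little resistance, so the C9-C6 contact should be short at the transition state. With the vinyl group on C4 and the ester-bearing methylene on C5, the C4-C5 contact should stay clearly longer.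

How would the transition state look? The forecaster argued that the reaction would be strongly exothermic, with a pi bond of the alkyne and the delocalized ylide giving way to two new sigma bonds and a ring. It concluded that the transition state should resemble the separated molecules and come early.

Now we leave the structures and open the calculation. Throughout what comes next, energies are given in electronic energy with zero-point energy at ωB97M-V/def2-TZVP//B3LYP-D3(BJ)/def2-SVP in the gas phase and a barrier is counted from the separated molecules, unless something else is named.

How high is the climb? Along the path itself, the calculation gives a 7.6 kcal/mol barrier in electronic energy with zero-point energy above the complex of the two partners at ωB97M-V/def2-TZVP//B3LYP-D3(BJ)/def2-SVP in the gas phase. The figure to quote beside it is a -0.6 kcal/mol barrier in electronic energy with zero-point energy above the separated molecules at ωB97M-V/def2-TZVP//B3LYP-D3(BJ)/def2-SVP in the gas phase. The blind forecast of 11.0 kcal/mol for the barrier in electronic energy with zero-point energy above the separated molecules at ωB97M-V/def2-TZVP//B3LYP-D3(BJ)/def2-SVP in the gas phase was 11.6 kcal/mol too high. The minus sign means that the saddle point lies below the separated molecules, which first bind to a complex 8.2 kcal/mol below them.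

What shape does the path have? The path runs in one stage.

Look next at the geometry of the saddle point. The optimised structure has C4-C5 at 2.64 Å at the transition state, against C4-C5 at 1.52 Å at the product end of the path. The blind forecast of 2.40 Å for C4-C5 at the transition state was 0.24 Å too short.

Take the other contact the same way. Here you find C9-C6 at 2.28 Å, against C9-C6 at 1.50 Å at the product end of the path. The blind forecast of 2.15 Å for C9-C6 at the transition state was 0.13 Å too short, which counts as a hit.

Which pair of frontier orbitals stands closer? The gap from the HOMO of partner B to the LUMO of partner A at B3LYP-D3(BJ)/def2-SVP, 6.6 eV, is larger than the gap from the HOMO of partner A to the LUMO of partner B at B3LYP-D3(BJ)/def2-SVP, 4.3 eV.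

Now the electrons. Charges are IAO charges and bond orders are Wiberg bond orders in the IAO basis, at B3LYP-D3(BJ)/def2-SVP. Across the two partners, partner A has given up 0.12 e of charge at the transition state, and partner B has taken up 0.12 e of charge at the transition state.

At the saddle point the calculation has C4-C5 with a bond order of 0.16 at the transition state and C9-C6 with a bond order of 0.29. Beside them stand C4-N1 with a bond order of 1.28, C5-C6 with a bond order of 2.59 and N1-C9 with a bond order of 1.33.

How far have the two new bonds come? C4-C5 stands at 16% of its change in bond order, and C9-C6 stands at 27% of its change in bond order. On average the two forming bonds stand at 21% of their change in bond order. The blind forecast that the transition state would be early holds: the transition state is early.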